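`CC[C:3]1=[CH:8][CH2:2][C:4](=O)[O:9][C@@H:7]1c1ccccc1`

C2-C4 and C7-O9 are the bonds to be broken in `CC[C:3]1=[CH:8][CH2:2][C:4](=O)[O:9][C@@H:7]1c1ccccc1>>CC/[C:3]([CH:8]=[CH2:2])=[CH:7]\c1ccccc1.O=[C:4]=[O:9]`. As drawn, from left to right, this step is a retro-hetero-Diels-Alder loss of carbon dioxide from a 3,6-dihydro-2-pyranone to a diene.

The reactant `CC[C:3]1=[CH:8][CH2:2][C:4](=O)[O:9][C@@H:7]1c1ccccc1` is a six-membered cyclic ester with one ring oxygen. Its ring runs from C3 through C8, C2, C4 and O9 to C7, and C7 is bonded back to C3. C3 carries an ethyl group and is double-bonded to C8, which bears one hydrogen. C2 is a methylene carbon between C8 and the carbonyl carbon C4. C4 bears the exocyclic carbonyl oxygen and is bonded to the ring oxygen O9. C7 bears a phenyl group and one hydrogen, and it is the stereocentre of the reactant.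

Two molecules stand on the product side: the open-chain diene `[CH2:2]=[CH:8]/[C:3](=[CH:7]/c1ccccc1)CC` and carbon dioxide `O=[C:4]=[O:9]`. No pair of atoms is newly joined on that side; what is new are three double bonds. C2-C8 rises to a double bond, which makes C2 the methylene end of a vinyl group on C3. C3-C7 rises to a double bond, and C7 is a stereocentre no longer. Across C3-C7 the phenyl group is drawn trans to the vinyl group. C8-C3 drops to a single bond, the link between the two double bonds of the diene. O9-C4 rises to a double bond, and C4 is then the central carbon of carbon dioxide, with a double bond to each of its two oxygens.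

By reaction energy is meant the difference between the separate, relaxed molecules of the two sides; the energies are electronic, in the gas phase; the geometries come from B3LYP-D3(BJ)/def2-SVP and stay the same at both levels. For this step the calculation gives a reaction energy of 1.0 kcal/mol at B3LYP-D3(BJ)/def2-SVP and of -5.5 kcal/mol at B3LYP-D3(BJ)/def2-TZVP; the shift is -6.5 kcal/mol; so the reaction energy changes sign with the level. Among the 492 steps counted for this class, shifts run from -7.1 kcal/mol to -5.9 kcal/mol in eight cases of ten, with a median of -6.4 kcal/mol; this step, one of those counted, lies inside that span. As to a further step of the class, the class's rule gives its reaction energy at B3LYP-D3(BJ)/def2-TZVP as the one at B3LYP-D3(BJ)/def2-SVP less 6.4 kcal/mol, with a margin of 0.7 kcal/mol, as far as that span reaches from the median; such a margin covers the move from one level to the other and says nothing of the error left at the second. Applied to this step, the rule turns 1.0 kcal/mol into -5.4 kcal/mol (less 6.4 kcal/mol); the calculation at B3LYP-D3(BJ)/def2-TZVP has -5.5 kcal/mol; 0.1 kcal/mol apart, inside the margin. B3LYP-D3(BJ)/def2-TZVP puts this step's reaction energy too low: on the same geometries ωB97M-V/def2-TZVP gives +2.6 kcal/mol. Whether the step is uphill or downhill therefore depends on the level.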